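The benzyl member: `c1ccc(C[C@H:9]2[CH:1]=[CH:4][CH2:6]2)cc1>>c1ccc(C/[CH:9]=[CH:1]/[CH:4]=[CH2:6])cc1`. The (trimethylsilyl)methyl member: `C[Si](C)(C)C[C@H:9]1[CH:1]=[CH:4][CH2:6]1>>C[Si](C)(C)C/[CH:9]=[CH:1]/[CH:4]=[CH2:6]`. The two reactions shown share their class: either one, taken from left to right as drawn, is an electrocyclic ring opening of a cyclobutene.

Same in both: the cyclobutene core and what becomes of it. The left-hand side of each reaction is a four-membered ring with one double bond and one substituent. Read round it: C9 is joined to C1, C1 is double-bonded to C4, C4 is single-bonded to C6, and C6 closes back onto C9. C9 is a stereocentre, and C6 is the ring's methylene. The right-hand side of each is an open chain running C9, C1, C4, C6, with C6 as its methylene end and the C9-C1 double bond drawn E. The C9-C6 bond breaks, and the ring is gone. C9-C1 rises to a double bond, C4-C6 rises to a double bond, and C1-C4 drops to a single bond.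

The one change between the members is the group on C9: benzyl in the benzyl member, (trimethylsilyl)methyl in the (trimethylsilyl)methyl member. On both sides that group sits directly on C9, an atom whose bonds change: on the ring stereocentre at the left, on a chain end at the right. Its methylene carbon is the atom attached to C9. The phenyl ring of the benzyl member and the silicon of the (trimethylsilyl)methyl member stand one atom further off.

Lower means more negative or less positive, and a lower member is named only where the two differ by more than 1.0 kcal/mol; reactants and products keep the structures optimised at B3LYP-D3(BJ)/def2-SVP, at whichever level their energy is computed; either member's reaction energy is a difference between the reactant and the product, each at its lowest located minimum: right-hand side less left-hand side; only the level changes; the reaction energies stay electronic and in the gas phase.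

At B3LYP-D3(BJ)/def2-SVP the benzyl member shows a reaction energy of -12.9 kcal/mol, the (trimethylsilyl)methyl member one of -15.6 kcal/mol: a difference of 2.7 kcal/mol, and the (trimethylsilyl)methyl member lies lower.

For the reaction energy at ωB97M-V/def2-TZVP the calculation returns -9.8 kcal/mol for the benzyl member and -12.1 kcal/mol for the (trimethylsilyl)methyl member: a difference of 2.3 kcal/mol, and the (trimethylsilyl)methyl member lies lower.

On paper, the (trimethylsilyl)methyl member's reaction forwards and the benzyl member's backwards add up to an exchange, whose energy is the (trimethylsilyl)methyl member's reaction energy less the benzyl member's.

Between B3LYP-D3(BJ)/def2-SVP and ωB97M-V/def2-TZVP the shifts in reaction energy are +3.1 kcal/mol for the benzyl member, +3.5 kcal/mol for the (trimethylsilyl)methyl member; that takes the difference from -2.7 kcal/mol to -2.3 kcal/mol: a change of 0.4 kcal/mol.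

From 120 reactions of this class 177 pairs were formed and counted: the median sizes are 3.1 kcal/mol for the shift of a reaction energy and 0.7 kcal/mol for the change of a difference; in eight pairs out of ten the change stays at 1.6 kcal/mol or less; for the 114 pairs that can be ranked at B3LYP-D3(BJ)/def2-SVP, the ranking at ωB97M-V/def2-TZVP is the same in 95, reversed in none and too close to call in 19; this pair is one of the pairs counted for the class.

If a further pair from the class is to be judged, the difference at B3LYP-D3(BJ)/def2-SVP serves as the estimate at ωB97M-V/def2-TZVP, to within 1.6 kcal/mol eight times out of ten; the ranking is kept in 95 of 114 ranked pairs; a difference changes by 0.7 kcal/mol in the median, a reaction energy on its own shifts by 3.1 kcal/mol: at least twice as much; what is measured is the change of level, not the error of either level.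

For this pair the rule is off by 0.4 kcal/mol, a miss within the 1.6 kcal/mol that covers eight pairs in ten; the (trimethylsilyl)methyl member stays the lower member, at B3LYP-D3(BJ)/def2-SVP and at ωB97M-V/def2-TZVP.

How often such an estimate holds was counted on some computed cases of the class; for further cases it may hold less often.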